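Exam question: which bonds change in the step `C[C:9](C#N)=[N+:4]=[N-:7].C/[N:8]=[CH:1]/CC(F)F>>C[C@@:9]1(C#N)[N:4]=[N:7][N:8](C)[C@@H:1]1CC(F)F`, how far have they come at the transition state, how high is the barrier, and where does the step end?

The ring in which the bonds change holds five atoms: C9, N4, N7, N8 and C1. As drawn, from left to right, this step is a 1,3-dipolar cycloaddition of a diazo compound to an imine. Partner A is `C[C:9](C#N)=[N+:4]=[N-:7]`, which bears N4, N7 and C9, and partner B is `C/[N:8]=[CH:1]/CC(F)F`, which bears C1 and N8. In partner A, C9 carries a methyl group and a cyano group and stands at the end of the chain C9, N4, N7, with a formal positive charge on N4 and a formal negative charge on N7. In partner B, N8 carries a methyl group, and C1 carries one hydrogen and a methylene group joined to a carbon with two fluorines. Two bonds form, C9-C1 and N7-N8. C9-N4 drops to a single bond. C1-N8 drops to a single bond. N4-N7 is drawn double on both sides of the arrow.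

How long are the two new bonds at the transition state, and how far has each come? The optimised structure has lengths of 2.09 Å for C9-C1 and 2.07 Å for N7-N8 at the transition state. The closed ring ends with C9-C1 measuring 1.56 Å at the product end of the path and N7-N8 measuring 1.35 Å. Progress goes by bond order: by bond order is meant the Wiberg bond order in the IAO basis, by charge the IAO charge, at B3LYP-D3(BJ)/def2-SVP. C9-C1 stands at 48% of its change in bond order at the transition state, and N7-N8 stands at 32% of its change in bond order. On average the two forming bonds stand at 40% of their change in bond order. The bonds inside the partners carry a bond order of 1.08 for C9-N4, a bond order of 1.46 for C1-N8 and a bond order of 2.33 for N4-N7. The transition state is central, and the path has a single stage.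

Which partner gives electrons? Between the frontier orbitals, the gap from the HOMO of partner B to the LUMO of partner A at B3LYP-D3(BJ)/def2-SVP, 4.8 eV, is smaller than the gap from the HOMO of partner A to the LUMO of partner B at B3LYP-D3(BJ)/def2-SVP, 6.3 eV. In the charges, partner A has given up 0.08 e of charge at the transition state, and partner B has taken up 0.08 e of charge at the transition state.

How high is the climb to this structure? Unless something else is named, barriers are counted from the complex of the two partners and given in electronic energy, in the gas phase, at PBE0-D3(BJ)/def2-SVP//B3LYP-D3(BJ)/def2-SVP. The calculation gives a barrier that comes to 25.1 kcal/mol above the complex of the two partners, in electronic energy at PBE0-D3(BJ)/def2-SVP//B3LYP-D3(BJ)/def2-SVP in the gas phase.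

What does bending each partner cost, and what comes back from their contact? The electronic distortion energy of partner A at B3LYP-D3(BJ)/def2-SVP in the gas phase, 28.3 kcal/mol, is larger than that of partner B, 12.7 kcal/mol. Their contact brings an electronic interaction energy of -23.6 kcal/mol between the two distorted partners at the transition state at B3LYP-D3(BJ)/def2-SVP in the gas phase. The 28.3 kcal/mol of electronic energy to distort partner A, the 12.7 kcal/mol of electronic energy to distort partner B and the electronic interaction energy of -23.6 kcal/mol between them add up to the barrier of 17.4 kcal/mol in electronic energy above the separated molecules at B3LYP-D3(BJ)/def2-SVP in the gas phase.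

Where does the step end? The whole step comes to a -20.2 kcal/mol reaction energy between the minima at the two ends of the path, in electronic energy at PBE0-D3(BJ)/def2-SVP//B3LYP-D3(BJ)/def2-SVP in the gas phase.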